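Two bonds have to be made in `C/[N:9]=[N+:8](\C)[N-:1]c1ccccc1Cl.C[C:5]#[CH:4]>>C[N:9]1[N:8](C)[N:1](c2ccccc2Cl)[CH:4]=[C:5]1C`: N9-C5 forms and N1-C4 forms, and the drawing asks for no bond to break. What else has to change? The double bond N9-N8 drops to a single bond, and the triple bond C5-C4 drops to a double bond. The product carries a ring of five atoms, N9, N8, N1, C4 and C5, with methyl groups on N9, N8 and C5 and the chlorophenyl group on N1. As drawn, from left to right, this step is a 1,3-dipolar cycloaddition of an azimine to an alkyne.

What has to be known about this step? How high does the saddle point stand, and what separates the two sides? And how much of either answer belongs to the level of theory? The saddle point and the minima on both sides were optimised at B3LYP-D3(BJ)/def2-SVP in the gas phase. At the saddle point, the reacting atoms form a ring of five atoms. For what comes next, energies are given in electronic energy at B3LYP-D3(BJ)/def2-SVP in the gas phase, unless something else is named, and a barrier is counted from the separated molecules.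

How high, then? The calculation finds a barrier in electronic energy above the separated molecules at B3LYP-D3(BJ)/def2-SVP in the gas phase that comes to 12.7 kcal/mol. And the two sides? Between them stands a reaction energy in electronic energy between the separate, relaxed molecules of the two sides at B3LYP-D3(BJ)/def2-SVP in the gas phase that comes to -55.3 kcal/mol.

Does either number belong to this level alone? Every other level here is a single point on those same structures, and each has to be asked in turn. What does B3LYP/6-31G(d) return on them? Its single point yields a barrier in electronic energy above the separated molecules at B3LYP/6-31G(d)//B3LYP-D3(BJ)/def2-SVP in the gas phase that comes to 21.7 kcal/mol. For the two sides, the same treatment brings a reaction energy in electronic energy between the separate, relaxed molecules of the two sides at B3LYP/6-31G(d)//B3LYP-D3(BJ)/def2-SVP in the gas phase that comes to -46.0 kcal/mol. How far does that barrier stand from the one at the geometry's own level? In electronic energy in the gas phase, the change from B3LYP-D3(BJ)/def2-SVP to B3LYP/6-31G(d)//B3LYP-D3(BJ)/def2-SVP raises the barrier, counted from the separated molecules, by 9.0 kcal/mol.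

One level remains to be questioned, ωB97X-D/6-311+G(d,p). What does it return for the saddle point? The answer is a barrier in electronic energy above the separated molecules at ωB97X-D/6-311+G(d,p)//B3LYP-D3(BJ)/def2-SVP in the gas phase that comes to 17.8 kcal/mol. For the two sides, the calculation brings a reaction energy in electronic energy between the separate, relaxed molecules of the two sides at ωB97X-D/6-311+G(d,p)//B3LYP-D3(BJ)/def2-SVP in the gas phase that comes to -56.0 kcal/mol. And the distance from the geometry's own level? In electronic energy in the gas phase, the change from B3LYP-D3(BJ)/def2-SVP to ωB97X-D/6-311+G(d,p)//B3LYP-D3(BJ)/def2-SVP raises the barrier, counted from the separated molecules, by 5.2 kcal/mol.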